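Look at what sits around the ring in `CCOC(=O)[C:3]1=[CH:7][C:9](=O)[C:4]1(C)C>>CCOC(=O)[C:3]([CH:7]=[C:9]=O)=[C:4](C)C`: C3 carries an ethyl ester group, C7 carries one hydrogen, C9 carries a carbonyl oxygen, and C4 carries two methyl groups. As drawn, from left to right, this step is an electrocyclic ring opening of a cyclobutenone to a vinylketene.

What do you have in the reactant? Start at C3 and walk round the ring. C3 is double-bonded to C7, C7 is singly bonded to the carbonyl carbon C9, C9 is singly bonded to C4, and C4 is singly bonded to C3, which closes a ring of four carbons. Now see what each ring atom has beyond the ring. C4 has no hydrogen: its four neighbours are C3, C9 and the two methyl carbons. C7 is the one ring carbon with a hydrogen. C3, the one ring carbon that is not bonded to C9, bears the ester group.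

Which bond goes? C9-C4 breaks, and it is the one bond lost, so the ring opens. Does anything else change? Yes, three bonds change their order. C7-C3 drops to a single bond. C3-C4 rises to a double bond. C9-C7 rises to a double bond.

What is new in the product `CCOC(=O)[C:3]([CH:7]=[C:9]=O)=[C:4](C)C`? The ring is gone. C9 is now a ketene carbon, double-bonded to C7 and to its oxygen, and C4, with its two methyl groups, is now an alkene carbon double-bonded to C3, which keeps the ester group.

Barriers from the reactant at its lowest located minimum, in electronic energy, in the gas phase, on geometries optimised at B3LYP-D3(BJ)/def2-SVP. The barrier of this step: 30.1 kcal/mol at M06-2X/def2-TZVP; 31.4 kcal/mol at ωB97M-V/def2-TZVP; the move, +1.3 kcal/mol. The class's own record, 578 steps computed alike: a median move of +0.8 kcal/mol, eight of ten from +0.4 kcal/mol to +1.2 kcal/mol: this step lies over the upper end of that span. The barrier at M06-2X/def2-TZVP with the class's median added came within 0.4 kcal/mol of the barrier at ωB97M-V/def2-TZVP in eight of ten or more of these steps: allow for as much on a next step of the class. For this step the sum did not come within the allowance: 30.9 kcal/mol, 0.5 kcal/mol from its barrier at ωB97M-V/def2-TZVP.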